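Which bonds have to be made here, and which broken? Read them off the drawing: `C[C:8]#[N+:2][CH2-:3].C[C:7](C)=[CH:6]C1OCCO1>>C[C:8]1=[N:2][CH2:3][C@H:6](C2OCCO2)[C:7]1(C)C`. The step drawn here, read from left to right, is a 1,3-dipolar cycloaddition of a nitrile ylide to an alkene. Two bonds have to be made: C8-C7 and C3-C6. And what has to break? As drawn, no atoms come apart: C7-C6 drops to a single bond, and the carbon-nitrogen triple bond at C8 becomes a double bond. What do you start from? In the nitrile ylide, C8 carries a methyl group and is joined by the triple bond to N2, which bears the positive charge. N2 is joined to C3, a methylene end with the negative charge. In the alkene, the double bond lies between C7 and C6. C7 carries two methyl groups; C6 carries one hydrogen and a five-membered ring of three carbons and two oxygens, attached through the carbon between the oxygens. What is new in the product? A five-membered ring of C8, N2, C3, C6 and C7, neutral as drawn, in which C7 is a quaternary carbon and C6 a stereocentre carrying the oxygen ring. Gas phase, electronic energies, barriers from the separated molecules; the geometries come from B3LYP-D3(BJ)/def2-SVP. Between B3LYP-D3(BJ)/def2-SVP and B3LYP-D3(BJ)/def2-TZVP this step's barrier moves by +3.1 kcal/mol: from 3.2 kcal/mol to 6.3 kcal/mol. In its class the 250 steps computed alike have a median move of +1.9 kcal/mol; between +1.4 kcal/mol and +2.6 kcal/mol fall eight of ten moves: this step lies over the upper end of that span. On a next step computed alike the B3LYP-D3(BJ)/def2-SVP barrier and the class's median together estimate the barrier that B3LYP-D3(BJ)/def2-TZVP would give, allowance 0.7 kcal/mol: eight of ten or more of the steps counted came within the allowance. Left as they are, this step's two barriers are 3.1 kcal/mol apart; the sum comes to 5.1 kcal/mol with the median, 1.2 kcal/mol away: outside the allowance. This step belongs to the 250 steps counted.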